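Look at the two structures with me, with nothing else to hand. The reactant is `C=[C:5](N)/[N+:2]([O-:6])=[N:4]/C` and the product is `C=[C:5](N)[N:4](C)[N:2]=[O:6]`. The forecaster pictured a carbon group sliding across the link between the two nitrogens. You can read the bookkeeping off the drawings yourself. C5 carries an amino group and a methylene end. N2 carries the oxide O6. N4 carries a methyl group. In this step C5-N2 breaks and N4-C5 forms, the N2-N4 double bond becomes a single bond, and the oxide of the reactant is drawn as a nitroso oxygen in the product.

What would the saddle point look like? The forecaster reasoned that the migrating carbon would bridge both nitrogens in a three-centre arrangement. It expected both partial bonds to be stretched beyond ordinary bond lengths, and it expected the breaking bond to be the shorter of the two. The forecaster thought the bond being lost was the stiffer one, and it thought that the product side was not strongly downhill.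

How high would the climb be? The forecaster argued that such a shift should be costly, since the carbon would have to be partly bonded to both nitrogens while the pi bond between them reorganises. It expected two things to soften the cost. The amino group should let C5 donate toward N4, and the oxide, the forecaster mistakenly thought, should take up electron density as its bond to nitrogen strengthens, when in fact the oxide gives up density as that bond becomes double. The forecaster judged that the barrier should lie above a bond rotation and below a homolysis. The forecaster assumed the step to be close to thermoneutral, so it expected a central transition state.

Now to the calculation, beginning with geometry. For the bond to be made, the optimised saddle point has an N4-C5 distance of 1.86 Å at the transition state, on the way to an N4-C5 distance of 1.42 Å at the product end of the path. On that distance, the blind forecast of 2.02 Å for N4-C5 at the transition state is 0.16 Å longer than the calculated value. And the bond that goes? It starts from a C5-N2 distance of 1.48 Å at the reactant end of the path, and the saddle point shows a C5-N2 distance of 1.72 Å at the transition state. The forecast of 1.95 Å for C5-N2 is 0.23 Å longer than the calculated value.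

How far have the bonds come? A word on terms: by bond order is meant the Wiberg bond order in the IAO basis, by charge the IAO charge, at B3LYP-D3(BJ)/def2-SVP. In that measure N4-C5 has made 38% of its change in bond order at the transition state, and C5-N2 has made 46% of its change in bond order. You can also note that on average the two forming and breaking bonds stand at 42% of their change in bond order. As to where the saddle point sits, the blind forecast that the transition state would be central holds: this is a central transition state.

That leaves the energy. The convention is this: energies are given in electronic energy at ωB97M-V/def2-TZVP//B3LYP-D3(BJ)/def2-SVP in the gas phase, unless something else is named, and a barrier is counted from the minimum at the reactant end of the path. Two other functionals come in for comparison, and the calculation finds a 54.6 kcal/mol barrier in electronic energy above the minimum at the reactant end of the path at B3LYP-D3(BJ)/def2-SVP in the gas phase and a 53.6 kcal/mol barrier in electronic energy above the minimum at the reactant end of the path at M06-2X/def2-TZVP//B3LYP-D3(BJ)/def2-SVP in the gas phase. The reference value is a 52.9 kcal/mol barrier in electronic energy above the minimum at the reactant end of the path at ωB97M-V/def2-TZVP//B3LYP-D3(BJ)/def2-SVP in the gas phase. For the height of the climb, the blind forecast of 36.0 kcal/mol for the barrier in electronic energy above the minimum at the reactant end of the path at ωB97M-V/def2-TZVP//B3LYP-D3(BJ)/def2-SVP in the gas phase lies 16.9 kcal/mol under the calculated value.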